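The bonds that have to be made and broken run between the named atoms of the reaction `FC(F)[CH2:5][OH:3].C/[CH:1]=[N:8]/C>>FC(F)[CH:5]=[O:3].C[CH2:1][NH:8]C`. The step drawn here, read from left to right, is an uncatalysed transfer of two hydrogens from an alcohol to an imine. The alcohol, `[OH:3][CH2:5]C(F)F`, is a two-carbon chain. Its carbinol carbon C5 carries the hydroxyl oxygen O3, the hydrogen H5, a second hydrogen that takes no part, and a difluoromethyl group. O3 is bonded to C5 and to H3. Both fluorines stand on the carbon next to C5, so neither sits on a reacting atom. The imine, `C/[CH:1]=[N:8]/C`, contains the carbon-nitrogen double bond C1-N8. C1 bears a methyl group and one hydrogen; N8 bears a methyl group and no hydrogen. All the molecules are neutral as drawn. Two bonds form, H5-C1 and H3-N8, and two break, H5-C5 and O3-H3. H5 passes from carbon to carbon, from C5 to C1, while H3 passes from oxygen to nitrogen, from O3 to N8. C5-O3 rises to a double bond, and C1-N8 drops to a single bond. The methyl groups on C1 and N8 stay attached as they are. What comes out is an aldehyde, `[O:3]=[CH:5]C(F)F`, with its new carbonyl group at C5, and a secondary amine, `C[CH2:1][NH:8]C`, in which C1 now bears two hydrogens, the former H5 among them, and N8 bears the former H3. Geometries from B3LYP-D3(BJ)/def2-SVP; on them electronic energies in the gas phase, barriers from the separated molecules. From B3LYP-D3(BJ)/def2-SVP to ωB97M-V/def2-TZVP this step's barrier goes from 17.1 kcal/mol to 28.2 kcal/mol: by +11.1 kcal/mol. Among the 76 steps of its class computed alike the median move is +10.8 kcal/mol; between +10.2 kcal/mol and +12.0 kcal/mol lie eight of ten: this step lies inside that span. For a next step of this class computed alike: add the class's median to the barrier at B3LYP-D3(BJ)/def2-SVP and allow for 1.2 kcal/mol: in eight of ten or more of these steps the sum lay that near the barrier at ωB97M-V/def2-TZVP. This step's own sum, 27.9 kcal/mol, misses its barrier at ωB97M-V/def2-TZVP by 0.3 kcal/mol: within the allowance; without the median added the miss is 11.1 kcal/mol; this step is one of the 76 steps counted.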